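On seeing the structures, the forecaster thought of an intramolecular shift of the cyano group along a three-carbon frame. The reactant `C[C:3](=[C:2]=[NH:8])[C:4](=[O:6])[C:9]#N` carries the cyano carbon C9 on the acyl carbon C4, and the product `[H]/[N:8]=[C:2](\[C:9]#N)[C:3](C)=[C:4]=[O:6]` carries it on C2, the carbon that bears the nitrogen N8. C4 and C2 are each joined to C3, the carbon with the methyl group. In the step C9-C2 forms and C4-C9 breaks. As drawn, C4-C3 rises to a double bond and C3-C2 drops to a single bond, so the cumulated unit moves from one side of C3 to the other while the connectivity of all remaining atoms stays as it was.

The forecaster reasoned that C9 would have to bridge its two termini through a four-membered cyclic arrangement, since both termini sit on the same central carbon. It expected C9 to lie roughly equidistant from the atom it leaves and the atom it joins. The forecaster judged a cyano group to be a willing migrant, because its pi system could interact with both termini at once and its carbon would be linear and small. To the forecaster, the cumulated frame should also keep the two termini close in space. The forecaster argued that the product would gain conjugation between the imine and the cyano group, while it would give up the conjugation between the carbonyl and the cyano group. The two ends of the path were therefore expected to lie near one another in energy, and from that the forecaster inferred a transition state in the middle of the path. The cost of the step was expected to come from the four-centre constraint and from bending both termini toward C9. For the two bonds to C9, the forecaster pictured stretched and almost symmetric distances at the saddle point.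

Now to the calculation, beginning with the shape of the path: the path runs in one stage, and the reacting atoms C9, C2, C3 and C4 form a ring of four atoms at the transition state. The new bond comes up for inspection here. The optimised saddle point has C9-C2 at 1.85 Å at the transition state, against C9-C2 at 1.46 Å at the product end of the path. The blind forecast of 1.90 Å for C9-C2 at the transition state came out 0.05 Å too long, which counts as a hit. The bond that C9 gives up starts with C4-C9 at 1.48 Å at the reactant end of the path, and the saddle point shows C4-C9 at 1.80 Å at the transition state. Regarding this distance, the forecast of 1.95 Å for C4-C9 came out 0.15 Å too long, which counts as a hit.

How far have the two bonds come at that point? A word on definitions: the charges are IAO charges and the bond orders are of Wiberg's kind, in the IAO basis, at B3LYP-D3(BJ)/def2-SVP. The migrating carbon is tied to its termini by a C9-C2 bond order of 0.47 at the transition state and a C4-C9 bond order of 0.53. Counted as progress, C9-C2 has made 45% of its change in bond order, and C4-C9 has made 47% of its change in bond order. In the frame, the computed values are a C4-C3 bond order of 1.31 and a C3-C2 bond order of 1.24. As to the place of the saddle point on the path, the blind forecast that the transition state would be central holds: this is a central transition state.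

The energies remain, and their convention is fixed once: what follows is electronic energy at ωB97M-V/def2-TZVP on geometries from B3LYP-D3(BJ)/def2-SVP in the gas phase wherever nothing else is named, with each barrier counted from the minimum at the reactant end of the path. Between reactant and product the calculation finds a reaction energy in electronic energy between the minima at the two ends of the path at ωB97M-V/def2-TZVP//B3LYP-D3(BJ)/def2-SVP in the gas phase that comes to -5.2 kcal/mol. At this level the two ends lie further apart in energy than the forecaster expected, with the product the lower. The height of the saddle point was evaluated with three functionals, and the geometry level itself yields a barrier in electronic energy above the minimum at the reactant end of the path at B3LYP-D3(BJ)/def2-SVP in the gas phase that comes to 37.6 kcal/mol. A second functional returns a barrier in electronic energy above the minimum at the reactant end of the path at M06-2X/def2-TZVP//B3LYP-D3(BJ)/def2-SVP in the gas phase that comes to 42.7 kcal/mol. The reference treatment leads to a barrier in electronic energy above the minimum at the reactant end of the path at ωB97M-V/def2-TZVP//B3LYP-D3(BJ)/def2-SVP in the gas phase that comes to 41.7 kcal/mol. The blind forecast of 33.0 kcal/mol for the barrier in electronic energy above the minimum at the reactant end of the path at ωB97M-V/def2-TZVP//B3LYP-D3(BJ)/def2-SVP in the gas phase came out 8.7 kcal/mol too low.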